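`C[C:8](=[CH2:5])[C:7](F)=[CH2:4].c1coc(C[CH:9]=[O:6])c1`

We begin with the ring of six reacting atoms, C4, C7, C8, C5, C9 and O6, in the step on our board: `C[C:8](=[CH2:5])[C:7](F)=[CH2:4].c1coc(C[CH:9]=[O:6])c1>>C[C:8]1=[C:7](F)[CH2:4][O:6][C@H:9](Cc2ccco2)[CH2:5]1`. The step drawn here, read from left to right, is a hetero-Diels-Alder reaction of a diene with a heterodienophile. Reading the drawing, we see that two bonds form, C5-C9 and C4-O6. C9-O6 drops to a single bond, as do C5-C8 and C7-C4, and C8-C7 rises to a double bond. The fluorine stands on C7, the methyl group stands on C8, and C9 keeps its furan-bearing side chain as it becomes a ring carbon.

How high is the saddle point between the two ends? Which kind of energy do we quote, and from which starting point do we count? We fix our convention: the level is ωB97M-V/def2-TZVP//B3LYP-D3(BJ)/def2-SVP in the gas phase, the energies are given in electronic energy and a barrier is counted from the separated molecules, unless something else is named. Our starting figure is a barrier that comes to 26.1 kcal/mol in electronic energy above the separated molecules at ωB97M-V/def2-TZVP//B3LYP-D3(BJ)/def2-SVP in the gas phase.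

Now we walk through the kinds of energy. Zero-point energy is the vibrational energy that a molecule retains even in its lowest vibrational state. With that term included, we have a barrier that comes to 27.7 kcal/mol in electronic energy with zero-point energy above the separated molecules at ωB97M-V/def2-TZVP//B3LYP-D3(BJ)/def2-SVP in the gas phase. Enthalpy comes next, as a barrier that comes to 27.1 kcal/mol in enthalpy above the separated molecules at ωB97M-V/def2-TZVP//B3LYP-D3(BJ)/def2-SVP in the gas phase. Free energy gives a barrier that comes to 40.6 kcal/mol in free energy (harmonic, 1 atm) above the separated molecules at ωB97M-V/def2-TZVP//B3LYP-D3(BJ)/def2-SVP in the gas phase. A different treatment of the low modes brings us to a barrier that comes to 41.5 kcal/mol in free energy (low modes after Grimme, 1 atm) above the separated molecules at ωB97M-V/def2-TZVP//B3LYP-D3(BJ)/def2-SVP in the gas phase. A change of standard state then gives a barrier that comes to 39.6 kcal/mol in free energy (low modes after Grimme, 1 M) above the separated molecules at ωB97M-V/def2-TZVP//B3LYP-D3(BJ)/def2-SVP in the gas phase.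

So far, every count starts from the separated molecules. What do we get if we start from the complex that the two molecules form? In electronic energy, the calculation finds a barrier that comes to 28.4 kcal/mol in electronic energy above the complex of the two partners at ωB97M-V/def2-TZVP//B3LYP-D3(BJ)/def2-SVP in the gas phase. For free energy, we read a barrier that comes to 31.4 kcal/mol in free energy (low modes after Grimme, 1 M) above the complex of the two partners at ωB97M-V/def2-TZVP//B3LYP-D3(BJ)/def2-SVP in the gas phase. How far apart are the two zeros? Counted from the complex of the two partners the barrier in electronic energy at B3LYP-D3(BJ)/def2-SVP in the gas phase is 3.5 kcal/mol higher than counted from the separated molecules. One caution: in a basis of this size each partner borrows the other's basis functions once the two are close, which lowers the complex and the transition state by a few kcal/mol against the separated molecules (basis-set superposition).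

Where does the step lead? It closes the six-membered ring of `CC1=C(F)CO[C@H](Cc2ccco2)C1`. The step has a reaction energy that comes to -24.3 kcal/mol in electronic energy between the minima at the two ends of the path at B3LYP-D3(BJ)/def2-SVP in the gas phase. The path shows a reaction energy that comes to -25.8 kcal/mol in electronic energy between the minima at the two ends of the path at ωB97M-V/def2-TZVP//B3LYP-D3(BJ)/def2-SVP in the gas phase.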